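`C1CC1[N+:6](=[CH2:7])[O-:3].C[C:9](CO)=[CH2:1]>>C[C@:9]1(CO)[O:3][N:6](C2CC2)[CH2:7][CH2:1]1`

`C1CC1[N+:6](=[CH2:7])[O-:3].CO[C:9](C)=[CH2:1]>>CO[C@@:9]1(C)[O:3][N:6](C2CC2)[CH2:7][CH2:1]1`

Taken from left to right as drawn, each of the two reactions is a 1,3-dipolar cycloaddition of a nitrone to an alkene.

The hydroxymethyl member and the methoxy member share one molecule on the left-hand side, a nitrone: N6 carries a cyclopropyl group and a formal positive charge, is double-bonded to the methylene carbon C7 and is singly bonded to O3, which bears a formal negative charge. The second molecule on the left-hand side of each reaction is an alkene, with its methylene end C1 double-bonded to C9, and C9 also carries a methyl group. The right-hand side of each reaction is a single neutral molecule with a five-membered ring that runs from O3 through N6, C7, C1 and C9 back to O3. Two bonds form, the same in both reactions: C7-C1 and O3-C9. The double bonds C7-N6 and C1-C9 are gone, each dropping to a single bond. The one group that is changed stands on C9: a hydroxymethyl group in the hydroxymethyl member, bonded to C9 through its carbon, and a methoxy group in the methoxy member, bonded to C9 through its oxygen. On both sides of each reaction this group sits directly on C9, an atom whose bonds change: on the left-hand side C9 is the alkene carbon bonded to C1, and on the right-hand side it is the ring carbon bonded to O3 and C1.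

The same structures, those optimised at B3LYP-D3(BJ)/def2-SVP, are used at both levels; the reaction energies compared are electronic ones, for the gas phase; lower means further towards the negative; at 1.0 kcal/mol or less apart, two reaction energies are too close to call; for both members the reaction energy is taken between the separate, relaxed molecules of the two sides, right-hand side less left-hand side.

At B3LYP-D3(BJ)/def2-SVP the reaction energy of the hydroxymethyl member is -38.0 kcal/mol and that of the methoxy member -34.1 kcal/mol; the two differ by 3.9 kcal/mol, with the hydroxymethyl member the lower.

The hydroxymethyl member's reaction energy at ωB97M-V/def2-TZVP amounts to -41.2 kcal/mol, the methoxy member's to -38.5 kcal/mol: the hydroxymethyl member is lower in reaction energy by 2.7 kcal/mol.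

Subtracting the hydroxymethyl member's reaction energy from the methoxy member's gives the energy of a formal exchange: the methoxy member's reaction forwards, the hydroxymethyl member's backwards.

The shifts from B3LYP-D3(BJ)/def2-SVP to ωB97M-V/def2-TZVP are -3.2 kcal/mol (the hydroxymethyl member) and -4.4 kcal/mol (the methoxy member); the difference between the two changes by 1.2 kcal/mol, from +3.9 kcal/mol to +2.7 kcal/mol.

In this class, where 534 pairs of 643 reactions are counted, the median shift of a reaction energy is 3.7 kcal/mol in size, the median change of a difference 0.8 kcal/mol; eight in ten differences change by 1.6 kcal/mol or less; ranking is possible at B3LYP-D3(BJ)/def2-SVP for 385 pairs: at ωB97M-V/def2-TZVP the ranking comes out the same in 341, opposite in 1, too close to call in 43; this pair is one of the pairs counted for the class.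

On a further pair from this class, take the difference at ωB97M-V/def2-TZVP to be its value at B3LYP-D3(BJ)/def2-SVP: within 1.6 kcal/mol of that value eight times out of ten; the ranking is kept in 341 of 385 ranked pairs; one reaction energy alone shifts by 3.7 kcal/mol in the median, at least double the 0.8 kcal/mol of a difference; the counts compare one setting with the other and give no verdict on either level.

For this pair the rule is off by 1.2 kcal/mol, a miss within the 1.6 kcal/mol that covers eight pairs in ten; and the hydroxymethyl member keeps the lower reaction energy from B3LYP-D3(BJ)/def2-SVP to ωB97M-V/def2-TZVP.

How often such an estimate holds was counted on some computed cases of the class; for further cases it may hold less often.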